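Take the reaction `Cl[C:7]#[N+:5][N-:1]c1ccccc1.COC(=O)[C:8]#[N:2]>>COC(=O)[c:8]1[n:1](-c2ccccc2)[n:5][c:7](Cl)[n:2]1` and start with the bonds that have to be made and broken: C7-N2 forms and N1-C8 forms, and the drawing has no bond that must be broken outright, since every atom bonded on the left stays bonded to the same neighbours on the right.

Now read the partners one at a time, because the labels carry the whole argument. In `Cl[C:7]#[N+:5][N-:1]c1ccccc1` you see C7 carrying the chlorine and joined by a triple bond to N5, which bears the formal positive charge. N5 is bonded to N1, which bears the formal negative charge and the phenyl ring. In `COC(=O)[C:8]#[N:2]` C8 carries the ester group and is joined by a triple bond to N2.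

Where do the ends meet? C7, at the chlorine end, is joined to N2, the nitrogen of the cyano group, and N1 is joined to C8, the carbon with the ester group. The product `COC(=O)[c:8]1[n:2][c:7](Cl)[n:5][n:1]1-c1ccccc1` holds a five-membered ring of three nitrogens and two carbons. Walk around it and you pass N1, N5, C7, N2, C8 and come back to N1. The chlorine stays on C7, the ester group on C8 and the phenyl ring on N1.

As drawn, from left to right, this step is a 1,3-dipolar cycloaddition of a nitrile imine to a nitrile.

What is open now is how the energy and the distances run along the path, and you can take each question as it comes. Throughout, the level is B3LYP-D3(BJ)/def2-SVP in the gas phase and the energies are given in electronic energy, unless something else is named; a barrier is counted from the complex of the two partners. Bond orders are Wiberg bond orders in the IAO basis and charges are IAO charges.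

Keep your eye on the distances C7-N2 and N1-C8. At 24% of the stretch of the path in which the bonds change the electronic energy at B3LYP-D3(BJ)/def2-SVP in the gas phase is 6.9 kcal/mol above the complex of the two partners, with C7-N2 at 2.18 Å (bond order 0.22), N1-C8 at 2.38 Å (0.15).

Where does the transition state lie? The transition state lies at 28% of the stretch of the path in which the bonds change.

How far have the two forming bonds come there? The two forming bonds have made 16% of their change in bond order at the transition state, on average: by that measure (under 40% early, over 60% late) it is early; where it lies on the way, in per cent of the stretch, is another measure.

And how high is it? The calculation gives a barrier of 6.9 kcal/mol in electronic energy above the complex of the two partners at B3LYP-D3(BJ)/def2-SVP in the gas phase. Beside it stands a barrier of 9.4 kcal/mol in electronic energy above the complex of the two partners at ωB97M-V/def2-TZVP//B3LYP-D3(BJ)/def2-SVP in the gas phase.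

The path has a single stage.

Now turn to the atoms of the new ring, C7, N2, N1 and C8. At 99% of the stretch of the path in which the bonds change the electronic energy at B3LYP-D3(BJ)/def2-SVP in the gas phase is 60.7 kcal/mol below the complex of the two partners, with C7-N2 at 1.39 Å (bond order 1.25), N1-C8 at 1.43 Å (1.18). At 99% of that stretch the path is not yet at its end: the energy there lies 17.3 kcal/mol above the minimum at the product end of the path. The step as a whole comes with a reaction energy of -78.0 kcal/mol in electronic energy between the minima at the two ends of the path at B3LYP-D3(BJ)/def2-SVP in the gas phase.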